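`C[Se@@:1](=[O:8])[C:3]1([CH3:9])CCCC1`

In the reactant, selenium Se1 carries three groups as drawn: a methyl group, a doubly bonded oxygen O8 and the ring carbon C3. The drawing also fixes the configuration at Se1. C3 belongs to a saturated five-membered carbocycle. Beyond Se1 and its two ring neighbours, C3 bears a methyl group whose carbon is C9, and C3 itself has no hydrogen. Of the hydrogens on C9, the one that moves is called H9. The reaction as drawn is `C[Se@@:1](=[O:8])[C:3]1([CH3:9])CCCC1>>C[Se:1][OH:8].C1CC[C:3](=[CH2:9])C1`. The step drawn here, read from left to right, is a selenoxide syn elimination. One molecule, `C[Se@@:1](=[O:8])[C:3]1([CH3:9])CCCC1`, gives two: `C[Se:1][OH:8]` and `[CH2:9]=[C:3]1CCCC1`. In the reactant, O8 and H9 are connected through the chain of Se1, C3 and C9, and all of these atoms take part in the change. Two bonds break, H9-C9 and C3-Se1. H9-O8 forms, in the same step, and C9-C3 rises to a double bond. The hydrogen that O8 receives comes from the methyl group on C3, and the ring carbons next to C3 keep all of their hydrogens. The selenium product is a selenenic acid: Se1 keeps its methyl group and stays bonded to O8, drawn with a single bond, and O8 now bears the former H9. The hydrocarbon product is methylenecyclopentane, in which the five-membered ring is intact and C3 now bears C9 as a methylene end outside the ring. The methyl group on Se1 appears unchanged on the product side.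
Barriers from the reactant at its lowest located minimum, in electronic energy, in the gas phase, on geometries optimised at B3LYP-D3(BJ)/def2-SVP. 0.0 kcal/mol: by so much this step's barrier moves from B3LYP/def2-SVP, 17.1 kcal/mol, to B3LYP-D3(BJ)/def2-SVP, 17.1 kcal/mol. Its class, 62 steps computed alike, has a median of +0.7 kcal/mol for that change, with eight of ten from +0.1 kcal/mol to +1.1 kcal/mol: this step lies under the lower end of that span. In eight of ten or more of these steps the class's median, added to the barrier at B3LYP/def2-SVP, gave the barrier at B3LYP-D3(BJ)/def2-SVP to within 0.6 kcal/mol: on a next step of the class computed alike allow for that much. This step's own sum, 17.8 kcal/mol, misses its barrier at B3LYP-D3(BJ)/def2-SVP by 0.7 kcal/mol: more than the allowance; with nothing added the two barriers lie 0.0 kcal/mol apart; this step is one of the 62 steps counted. With the geometries unchanged, a better level, ωB97M-V/def2-TZVP, gives this step a barrier of 25.5 kcal/mol.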